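`CC(C)S[C:8]([O:1][CH2:5][CH:6]=[CH2:3])=[S:9]`

S9-C3 has to be made and O1-C5 has to be broken in `CC(C)S[C:8]([O:1][CH2:5][CH:6]=[CH2:3])=[S:9]>>CC(C)S[C:8](=[O:1])[S:9][CH2:3][CH:6]=[CH2:5]`.

The step drawn here, read from left to right, is a [3,3] rearrangement of an O-allylic thiono compound to the S-allylic thiolo compound, drawn as one step.

What is the molecule on the left? Its central carbon, C8, is a thiocarbonyl carbon with S9 as the double-bonded sulfur, and O1 links C8 to an allyl chain. That chain runs from the methylene carbon C5 through C6 to the terminal alkene carbon C3.

What is the molecule on the right? C8 is now a carbonyl carbon with O1 as its oxygen, and S9 links C8 to an allyl chain. This chain runs from the methylene carbon C3 through C6 to the terminal alkene carbon C5, so the chain is attached by its other end.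

What becomes of the double bonds of the left side? C8-O1 rises to a double bond while S9-C8 drops to a single bond. In the chain, C5-C6 rises to a double bond and C6-C3 drops to a single bond.

What else stands at the reacting atoms? An isopropylthio group stands on C8, and the allyl chain has no substituent at C5, C6 or C3.

A reaction energy here is the product side's energy less the reactant side's, taken between the reactant and the product, each at its lowest located minimum; everything here is at B3LYP-D3(BJ)/def2-SVP in the gas phase, the geometries and harmonic frequencies too; throughout this class one molecule becomes another.

This step's reaction energy is -13.4 kcal/mol in electronic energy and -14.3 kcal/mol with zero-point energy: a correction of -0.9 kcal/mol.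

Every vibration keeps some energy even at absolute zero, its zero-point energy; the number of molecules stays the same, so no free motion is traded for vibration: the correction comes from vibrations that have grown stiffer or softer.

Across all classes, over 14,077 computed steps in which one molecule becomes another (none larger than 26 non-hydrogen atoms), 0.0 kcal/mol is the median correction, and from -0.9 kcal/mol to +1.8 kcal/mol lie four in five; where no class is known, nothing is added to the electronic reaction energy; keep a margin of 1.8 kcal/mol.

Set apart as this class, 344 counted steps show a median correction of -0.8 kcal/mol, with -1.0 kcal/mol to -0.7 kcal/mol for four in five; this step lies inside that range.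

To estimate the reaction energy with zero-point energy of a further step of this class, take 0.8 kcal/mol off its electronic reaction energy and allow 0.2 kcal/mol (how far that range reaches from its median); the two margins come from how far the corrections scatter; the error of the level itself is in neither.

This step by the coarser rule: -13.4 kcal/mol unchanged, against -14.3 kcal/mol from the calculation, a gap of 0.9 kcal/mol, inside that rule's margin of 1.8 kcal/mol.

The class's rule yields -13.4 kcal/mol less 0.8 kcal/mol, that is -14.2 kcal/mol, and leaves 0.1 kcal/mol to the computed -14.3 kcal/mol: inside the class's margin of 0.2 kcal/mol; of the two the class's rule lands nearer.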